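Which bonds change, and between which named atoms, in the step `C[C:8](=[O:5])/[C:7](c1ccncc1)=[C:1](/C)[CH3:2]>>C/[C:8]([OH:5])=[C:7](\c1ccncc1)[C:1](C)=[CH2:2]`?

C8 is a ketone carbonyl carbon: it carries O5, a methyl group and C7. C7 carries a pyridine ring, bonded through the carbon opposite the ring nitrogen, and is double-bonded to C1. C1 carries two methyl groups, of which C2 is one.

As drawn, from left to right, this step is a [1,5] sigmatropic shift of hydrogen from a methyl group, cis to the carbonyl group, to the oxygen of an enone or enal, giving a dienol.

The reactant is an enone in which O5, C8, C7, C1 and C2 form an unbroken chain, with H2 as one of the three hydrogens on C2. H2 passes from C2 to O5: H2-C2 breaks and H2-O5 forms. Between these two ends, C2-C1 rises to a double bond, C1-C7 drops to a single bond, C7-C8 rises to a double bond, and C8-O5 drops to a single bond. In the product, C8 carries a hydroxyl group and a methyl group, and C2 is a methylene end on C1. The drawing places the methyl group on C8 cis to the pyridine ring across C7-C8.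

Every barrier here is an electronic energy at B3LYP-D3(BJ)/def2-SVP; nothing was optimised in a solvent model: the gas-phase geometries are kept, and the energy in such a model is computed on them as they are; as its zero a barrier has the reactant at its lowest located minimum. In the gas phase this step's barrier is 26.9 kcal/mol; in a conductor-like polarizable continuum model of acetonitrile it is 27.8 kcal/mol: the change of medium shifts the barrier by +0.9 kcal/mol. Among the steps counted for the class, 169 in all, a median shift of +1.1 kcal/mol is found, and a span of +0.7 kcal/mol to +1.5 kcal/mol for eight of ten; this step, itself counted, lies within that span. Should a further step of the class come up, add 1.1 kcal/mol to the value in the gas phase, and the result estimates that step's barrier in the conductor-like model of acetonitrile, the margin being 0.4 kcal/mol, the span's greatest distance from the median; no error of a continuum model is in that margin, only the spread of the shift. For the step at hand, 26.9 kcal/mol plus 1.1 kcal/mol gives 28.0 kcal/mol; the barrier computed in the conductor-like model of acetonitrile is 27.8 kcal/mol; the gap, 0.2 kcal/mol, lies inside the margin; had nothing been added, 0.9 kcal/mol would lie between the two.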